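The forecaster could see the structures, the bonds that change, the level and the medium, and no number of the calculation. Its reasoning started from the drawing alone. The reaction as drawn is `CC(C)[N:4]=[N+:9]=[N-:8].C/[CH:3]=[CH:6]\[N+](=O)[O-]>>CC(C)[N:4]1[N:9]=[N:8][C@H:3](C)[C@@H:6]1[N+](=O)[O-]`. As drawn, from left to right, this step is a 1,3-dipolar cycloaddition of an azide to an alkene. Of the two molecules, partner A is `CC(C)[N:4]=[N+:9]=[N-:8]`, which bears N4, N8 and N9, and partner B is `C/[CH:3]=[CH:6]\[N+](=O)[O-]`, which bears C3 and C6. In the drawing, N4 bears the isopropyl group, N8 is the terminal nitrogen and N9 stands between them. C6 bears the nitro group and C3 bears the methyl group. The bonds N4-C6 and N8-C3 form, and the product is a ring of five atoms: N4, N9, N8, C3 and C6.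

The forecaster reasoned that the nitro group would polarize the alkene and make C3 the electrophilic site. It mistook N8 for the nucleophilic end of the azide and N4 for the electrophilic end, though in an azide the substituted nitrogen is the nucleophilic end and the terminal nitrogen the electrophilic one. The forecaster concluded that N8-C3 should be the shorter of the two forming bonds at the transition state, and that N4-C6 would be noticeably longer. The nitro group should lower the acceptor orbital of the alkene and speed the step. The forecaster reasoned that the methyl group on C3 and the isopropyl group on N4 would work against that, and from this balance it guessed a value for the barrier. The forecaster pictured both forming bonds as still long and the ring as still open, and it judged the transition state to be central.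

The saddle point on the computed path has a single imaginary frequency of 402i cm-1. Along the path the bonds change in one stage. The optimised structure has N4-C6 measuring 2.12 Å at the transition state. The forecast of 2.35 Å for N4-C6 came out 0.23 Å too long. The other forming bond appears as N8-C3 measuring 2.01 Å. For this bond, the forecast of 2.10 Å for N8-C3 came out 0.09 Å too long, which counts as a hit. The closed ring has N4-C6 measuring 1.42 Å at the product end of the path and N8-C3 measuring 1.48 Å.

The next question concerns the electrons shared in each bond. By bond order is meant the Wiberg bond order in the IAO basis, by charge the IAO charge, at B3LYP-D3(BJ)/def2-SVP. Returning to the saddle point, the forming bonds stand as N4-C6 with a bond order of 0.34 at the transition state and N8-C3 with a bond order of 0.44. Within the partners, the same structure has N4-N9 with a bond order of 1.46, C6-C3 with a bond order of 1.41 and N9-N8 with a bond order of 2.03. N4-C6 has covered 33% of the way to its product bond order, while N8-C3 has covered 45% of the way to its product bond order. The two forming bonds have made 39% of their change in bond order on average. As for the position of the saddle point along the path, the blind forecast that the transition state would be central does not hold: the saddle point is early.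

Between the partners, partner A has given up 0.04 e of charge at the transition state, and partner B has taken up 0.04 e of charge at the transition state. Among the frontier orbitals, the gap from the HOMO of partner B to the LUMO of partner A at B3LYP-D3(BJ)/def2-SVP, 7.3 eV, is larger than the gap from the HOMO of partner A to the LUMO of partner B at B3LYP-D3(BJ)/def2-SVP, 4.4 eV.

Energies come next: the level is ωB97M-V/def2-TZVP//B3LYP-D3(BJ)/def2-SVP in the gas phase and the energies are given in electronic energy, unless something else is named; a barrier is counted from the complex of the two partners. Reaching the saddle-point geometries has its price for each partner: the electronic distortion energy of partner B at B3LYP-D3(BJ)/def2-SVP in the gas phase, 10.0 kcal/mol, is smaller than that of partner A, 24.5 kcal/mol. Set against this stands an electronic interaction energy of -23.7 kcal/mol between the two distorted partners at the transition state at B3LYP-D3(BJ)/def2-SVP in the gas phase. Beside these terms comes a barrier in electronic energy above the separated molecules at B3LYP-D3(BJ)/def2-SVP in the gas phase that comes to 10.7 kcal/mol. Closing the ring comes with a reaction energy of -28.0 kcal/mol in electronic energy between the minima at the two ends of the path at ωB97M-V/def2-TZVP//B3LYP-D3(BJ)/def2-SVP in the gas phase. For the climb itself, the calculation gives a barrier in electronic energy above the complex of the two partners at ωB97M-V/def2-TZVP//B3LYP-D3(BJ)/def2-SVP in the gas phase that comes to 23.3 kcal/mol. The blind forecast of 17.0 kcal/mol for the barrier in electronic energy above the complex of the two partners at ωB97M-V/def2-TZVP//B3LYP-D3(BJ)/def2-SVP in the gas phase came out 6.3 kcal/mol too low.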